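Take this step: `[CH:3]#[N+:6][O-:5].COc1ccc(/[N:1]=[CH:2]/C)cc1>>COc1ccc([N:1]2[CH:3]=[N:6][O:5][C@@H:2]2C)cc1`. You have two bonds to make, C3-N1 and O5-C2, and no bond to break outright. N1-C2 drops to a single bond, and C3-N6 drops from a triple to a double bond. What else can you read off the drawing? On the left, C3 carries one hydrogen and is tied to N6, which holds the positive formal charge, while O5 holds the negative one. N1 bears the methoxy-substituted benzene ring, and C2 bears a methyl group. On the right, N1, C3, N6, O5 and C2 make up one ring of five atoms. As drawn, from left to right, this step is a 1,3-dipolar cycloaddition of a nitrile oxide to an imine.

Now to today's question. How high is the barrier of this step? And when somebody quotes you one number for it, where does the count begin, and at what level? Let us fix a convention for the energies. Unless something else is named, barriers are counted from the separated molecules and given in electronic energy, in the gas phase, at ωB97M-V/def2-TZVP//B3LYP-D3(BJ)/def2-SVP. The calculation gives an 11.2 kcal/mol barrier at ωB97M-V/def2-TZVP//B3LYP-D3(BJ)/def2-SVP in the gas phase, in electronic energy, above the separated molecules.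

Where else can you begin the count? Up to now your starting point has been the separated molecules. Now begin at the complex of the two partners. The same saddle point shows a 17.1 kcal/mol barrier at ωB97M-V/def2-TZVP//B3LYP-D3(BJ)/def2-SVP in the gas phase, in electronic energy, above the complex of the two partners. How wide is the gap between the two starting points at the level of the geometries? Counted from the complex of the two partners the barrier in electronic energy at B3LYP-D3(BJ)/def2-SVP in the gas phase is 7.3 kcal/mol higher than counted from the separated molecules. The depth of the complex is no sharp number here: in a double-zeta basis close partners borrow each other's basis functions, and that lowers both the complex and the transition state by a few kcal/mol against the separated molecules.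

Next, leave the geometries alone and change only the level of the energy. What does each level give you? On the geometries optimised at B3LYP-D3(BJ)/def2-SVP, the saddle point's and those of the minima on both sides, the barrier in electronic energy above the separated molecules in the gas phase comes to 7.7 kcal/mol at B3LYP-D3(BJ)/def2-SVP, 6.0 kcal/mol at B3LYP-D3(BJ)/6-31G(d), 10.1 kcal/mol at B3LYP-D3(BJ)/def2-TZVP and 11.2 kcal/mol at ωB97M-V/def2-TZVP. Now set two of them against the level of the geometries. From B3LYP-D3(BJ)/def2-SVP to B3LYP-D3(BJ)/6-31G(d)//B3LYP-D3(BJ)/def2-SVP the barrier, counted from the separated molecules, falls by 1.7 kcal/mol; both barriers are in electronic energy in the gas phase. From B3LYP-D3(BJ)/def2-SVP to B3LYP-D3(BJ)/def2-TZVP//B3LYP-D3(BJ)/def2-SVP the barrier, counted from the separated molecules, rises by 2.4 kcal/mol; both barriers are in electronic energy in the gas phase.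

One setting remains: the surroundings. What does a continuum do to the count? At B3LYP-D3(BJ)/def2-SVP, in electronic energy, a conductor-like polarizable continuum model of acetonitrile in place of the gas phase raises the barrier, counted from the separated molecules, by 2.5 kcal/mol, and at B3LYP-D3(BJ)/def2-SVP, in electronic energy, the SMD (solvation model based on density) continuum model of acetonitrile in place of the gas phase raises the barrier, counted from the separated molecules, by 1.6 kcal/mol. Now take the other solvent. At B3LYP-D3(BJ)/def2-SVP, in electronic energy, a conductor-like polarizable continuum model of toluene in place of the gas phase raises the barrier, counted from the separated molecules, by 1.3 kcal/mol, and at B3LYP-D3(BJ)/def2-SVP, in electronic energy, the SMD (solvation model based on density) continuum model of toluene in place of the gas phase moves the barrier, counted from the separated molecules, by 0.7 kcal/mol: the two values count as about the same.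

And where does the step lead you? It ends at the ring you read off the drawing. The step has a reaction energy of -32.0 kcal/mol at B3LYP-D3(BJ)/def2-SVP in the gas phase, in electronic energy, between the minima at the two ends of the path. The same path shows a reaction energy of -38.4 kcal/mol at ωB97M-V/def2-TZVP//B3LYP-D3(BJ)/def2-SVP in the gas phase, in electronic energy, between the minima at the two ends of the path.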